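I start at the reactant end of the path, and I write the step down: `CC[CH2:2][C:9](C)(C)[Se@:6](C)=[O:5]>>CC[CH:2]=[C:9](C)C.C[Se:6][OH:5]`. As drawn, from left to right, this step is a selenoxide syn elimination. Now the atoms, one at a time. The left side is a single molecule. Se6 carries a methyl group, a double bond to O5 and a single bond to C9. C9 carries two methyl groups, Se6 and C2. C9 has no hydrogen. C2 carries an ethyl group, C9 and two hydrogens. One of those hydrogens is H2. O5 has no hydrogen on the left side. That is the reactant, and I am done with it.

Now the right side. There are two molecules there. One holds C2 and C9, the other holds Se6, O5 and H2. I compare the two sides atom by atom. H2 leaves C2 and ends on O5, so H2-O5 forms and H2-C2 breaks. Se6 parts from C9, so C9-Se6 breaks as well. C2-C9 rises to a double bond. The ethyl group stays on C2. The two methyl groups stay on C9. The methyl group on Se6 stays too. Se6 and O5 stay joined, by a single bond on the right side. That makes two bonds breaking and one forming, and I hold on to those three labels.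

To follow them I need a convention. The level is B3LYP-D3(BJ)/def2-SVP in the gas phase, the energies are given in electronic energy and a barrier is counted from the minimum at the reactant end of the path, unless something else is named. Bond orders are Wiberg bond orders in the IAO basis and charges are IAO charges. I put my eye on H2 and its distance to O5, then on C9-Se6. Once 1% of the stretch of the path in which the bonds change lies behind, the electronic energy at B3LYP-D3(BJ)/def2-SVP in the gas phase has come to 3.3 kcal/mol above the minimum at the reactant end of the path; H2-O5 measures 2.04 Å (bond order 0.05), H2-C2 measures 1.11 Å (0.89), C9-Se6 measures 2.16 Å (0.73).

Where does the transition state lie? The transition state comes at 58% of the stretch of the path in which the bonds change. How high is that transition state? The calculation gives a 15.3 kcal/mol barrier at B3LYP-D3(BJ)/def2-SVP in the gas phase, in electronic energy, above the minimum at the reactant end of the path. Right beside it stands a 23.9 kcal/mol barrier at ωB97M-V/def2-TZVP//B3LYP-D3(BJ)/def2-SVP in the gas phase, in electronic energy, above the minimum at the reactant end of the path.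

How far have H2-O5, H2-C2 and C9-Se6 moved at the transition state? At the transition state the three forming and breaking bonds stand, on average, at 46% of their change in bond order; under 40% counts as early and over 60% as late, so it is central; the per cent of the stretch measures something else, the place on the way. The path runs in one stage.

Next, H2 itself. It has two partners, C2 and O5. Do H2-C2 and H2-O5 change together, or one after the other? Along the path H2-C2 and H2-O5 change together. H2-C2 and H2-O5 are about equally far along at the transition state.

Now I go on along the path and look at the former H2 on O5 once more, and at C9 and Se6. Once 97% of the stretch of the path in which the bonds change lies behind, the electronic energy at B3LYP-D3(BJ)/def2-SVP in the gas phase has come to 1.7 kcal/mol below the minimum at the reactant end of the path; H2-O5 measures 0.99 Å (bond order 0.79), H2-C2 measures 1.88 Å (0.07), C9-Se6 measures 2.87 Å (0.07). The path goes on beyond the point at 97% of that stretch: the energy there is still 9.4 kcal/mol above the minimum at the product end of the path. The step has a reaction energy of -11.1 kcal/mol at B3LYP-D3(BJ)/def2-SVP in the gas phase, in electronic energy, between the minima at the two ends of the path.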